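First thought on seeing the structures: the six-membered ring at the left of `O=[S@@:1]1[O:3][CH2:8][CH:9]=[CH:5][C@H:2]1c1ccncc1>>O=[S:1]=[O:3].c1cc(/[CH:2]=[CH:5]/[CH:9]=[CH2:8])ccn1` holds S1 bonded to O3, with C2 on the sulfur and C8 on the oxygen. C2 also carries the pyridine ring, and C5 and C9 link C2 to C8 through a double bond. S1 also bears a second oxygen outside the ring. On the right stand the two products: sulfur dioxide, built from S1, O3 and the outer oxygen, and a diene running from C2 through C5 and C9 to C8, still joined to the pyridine ring at C2. Read from left to right, C2-S1 and C8-O3 break, C5-C9 drops to a single bond, C2-C5 and C9-C8 rise to double bonds, and O3-S1 rises to a double bond.

The step drawn here, read from left to right, is a retro-hetero-Diels-Alder loss of sulfur dioxide from a sultine to a diene.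

Which bond should give way more readily? The forecaster reasoned that C2-S1 would be the weaker and the longer of the two breaking bonds. It expected the pyridine ring on C2 to help that cleavage by spreading partial radical or cationic character from C2 into the ring. The forecaster thought C8-O3 would have no such help beside its plain methylene. From the structures alone, C2-S1 should therefore be stretched considerably more than C8-O3 at the transition state.

How should the transition state look, and how high should it stand? The forecaster argued that the release of a small gas molecule and the formation of a conjugated diene bearing the aryl group would make the step clearly downhill in free energy. It concluded that the transition state would be early. The forecaster assumed the sulfur would readily take up the electrons from the collapsing ring. The forecaster expected the help at C2 to lower the barrier too, and it guessed a value for the barrier and for each of the two distances.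

What kind of path connects the two ends? The path runs in one stage.

How long is C2-S1 at the saddle point? The calculation starts from C2-S1 measuring 1.96 Å at the reactant end of the path and arrives at C2-S1 measuring 2.45 Å at the transition state. The forecast of 2.60 Å for C2-S1 is 0.15 Å longer than the calculated value and counts as a hit.

And C8-O3? The optimised structures carry this bond from C8-O3 measuring 1.45 Å at the reactant end of the path to C8-O3 measuring 1.88 Å at the transition state. The forecast of 2.00 Å for C8-O3 is 0.12 Å longer than the calculated value and counts as a hit.

What has become of the bonding at that point? The charges are IAO charges and the bond orders are of Wiberg's kind, in the IAO basis, at B3LYP-D3(BJ)/def2-SVP. The bond order of C8-O3 at the transition state, 0.47, is larger than that of C2-S1, 0.32. Along the carbon chain, the transition state shows a C2-C5 bond order of 1.38 at the transition state, a C5-C9 bond order of 1.47 and a C9-C8 bond order of 1.35. Between the sulfur and the ring oxygen stands an O3-S1 bond order of 1.10.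

How do the charges on the sulfur side compare between the two points? S1 carries 1.23 e on S1 at the reactant end of the path and then 1.21 e on S1 at the transition state. O3 carries -0.55 e on O3 at the reactant end of the path and then -0.63 e on O3 at the transition state.

How far have the two breaking bonds come at the transition state? C2-S1 stands at 60% of its change in bond order. C8-O3 stands at 49% of its change in bond order. The two breaking bonds have made 55% of their change in bond order on average. The blind forecast that the transition state would be early does not hold: the saddle point is central.

How high is the barrier, and does a continuum medium move it? What follows is free energy (low modes after Grimme, 1 atm) at ωB97M-V/def2-TZVP on geometries from B3LYP-D3(BJ)/def2-SVP in the gas phase wherever nothing else is named, with each barrier counted from the minimum at the reactant end of the path. Going from the gas phase to the SMD (solvation model based on density) continuum model of acetonitrile at B3LYP-D3(BJ)/def2-SVP, in electronic energy, moves the barrier, counted from the reactant at its lowest located minimum, by 0.1 kcal/mol, which counts as about the same. Going from the gas phase to the SMD (solvation model based on density) continuum model of toluene at B3LYP-D3(BJ)/def2-SVP, in electronic energy, moves the barrier, counted from the reactant at its lowest located minimum, by 0.1 kcal/mol, which counts as about the same. With the saddle point and the minima on both sides kept as optimised at B3LYP-D3(BJ)/def2-SVP, the barrier in free energy (low modes after Grimme, 1 atm) above the minimum at the reactant end of the path in the gas phase comes to 12.9 kcal/mol at B3LYP-D3(BJ)/def2-SVP, 12.8 kcal/mol at B3LYP-D3(BJ)/6-31G(d), 18.7 kcal/mol at PBE0-D3(BJ)/def2-SVP, 16.6 kcal/mol at PBE0-D3(BJ)/def2-TZVP and 20.8 kcal/mol at ωB97M-V/def2-TZVP. The blind forecast of 22.0 kcal/mol for the barrier in free energy (low modes after Grimme, 1 atm) above the minimum at the reactant end of the path at ωB97M-V/def2-TZVP//B3LYP-D3(BJ)/def2-SVP in the gas phase lies 1.2 kcal/mol over the calculated value and counts as a hit.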